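`C=[CH2:3].C=[C:8](N)[NH2:9]`

Put the two molecules on the board, and read off what sits on the reacting atoms. C3 is a carbon of ethylene: it bears the hydrogen H3 and one further hydrogen, and its neighbour is the methylene end at the other side of the double bond. C8 belongs to the other molecule. It carries two amino groups, one of them the group with N9, and it has a double bond to a methylene end. Here is the reaction as drawn: `C=[CH2:3].C=[C:8](N)[NH2:9]>>C=[CH:3][C:8](=C)N.[NH3:9]`.

What do you see change? Two bonds form, C8-C3 and N9-H3. Two bonds break, C3-H3 and C8-N9. The reacting atoms C3, H3, N9 and C8 form a ring of four atoms at the transition state. On the right of the arrow, C3 is joined to C8, which keeps its other amino group and its methylene end, and N9 has taken H3 and left as ammonia. When we measure these bonds, note that bond orders are Wiberg bond orders in the IAO basis.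

What would you have said before any calculation? A forecaster who saw only the structures had a go at it. The forecaster reasoned that nothing polar would assist the hydrogen transfer. It argued that the ring would have to carry a partly broken carbon-hydrogen bond and a partly broken carbon-nitrogen bond at once. The forecaster thought that the ring geometry would force poor overlap. The forecaster concluded that the step should be costly.

And the timing? The forecaster mistakenly pictured C8 as the nucleophilic end, pushed by its two amino groups; in fact those groups make the methylene carbon next to C8 the nucleophilic end. Ethylene was expected to be the poorer partner in electrons. C8 would then reach for C3 first, and carbanion-like character would build up at C3. H3 should then move over to N9 as C8-N9 breaks. The forecaster inferred that C8-C3 should be further along at the transition state than N9-H3. The forecaster judged the overall energy balance to be roughly even, so the transition state should sit near the middle of the path. The forecaster expected a single stage through one saddle point.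

Now let us walk the path with the calculation in hand. For every energy from here on, barriers are counted from the complex of the two partners; unless something else is named they are given in electronic energy, in the gas phase, at B3LYP-D3(BJ)/def2-SVP. Watch where H3 stands between C3 and N9, and how C8 stands to C3. At 25% of the stretch of the path in which the bonds change the electronic energy at B3LYP-D3(BJ)/def2-SVP in the gas phase is 80.6 kcal/mol above the complex of the two partners, with C8-C3 at 2.33 Å (bond order 0.18), N9-H3 at 1.14 Å (0.58), C3-H3 at 1.68 Å (0.27), C8-N9 at 1.51 Å (0.88).

Where does the transition state lie? The transition state lies at 31% of the stretch of the path in which the bonds change. And how high is it? The climb comes out as a barrier in electronic energy above the complex of the two partners at B3LYP-D3(BJ)/def2-SVP in the gas phase that comes to 83.2 kcal/mol. Beside it stands a barrier in electronic energy above the complex of the two partners at ωB97M-V/def2-TZVP//B3LYP-D3(BJ)/def2-SVP in the gas phase that comes to 84.8 kcal/mol. The blind forecast of 62.0 kcal/mol for the barrier in electronic energy above the complex of the two partners at B3LYP-D3(BJ)/def2-SVP in the gas phase was 21.2 kcal/mol too low. As to its place on the path, the blind forecast that the transition state would be central holds: judged by how far the bond changes have come, the transition state is central.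

Do the bonds change together or one after the other? Along the path C3-H3 and N9-H3 change together, and along the path C8-C3 lags behind C3-H3. Along the path C8-C3 changes before C8-N9. On the sequence of the two forming bonds, the blind forecast that C8-C3 would change before N9-H3 along the path does not hold: along the path C8-C3 lags behind N9-H3. The forecast that the path would run in one stage holds: the path has a single stage.

Now cross to the other side of the saddle point, and look at the two bonds at C8. At 76% of the stretch of the path in which the bonds change the electronic energy at B3LYP-D3(BJ)/def2-SVP in the gas phase is 56.6 kcal/mol above the complex of the two partners, with C8-C3 at 1.55 Å (bond order 0.95), N9-H3 at 1.03 Å (0.90), C3-H3 at 2.53 Å (0.00), C8-N9 at 1.71 Å (0.61). At 76% of that stretch the path is not yet at its end: the energy there lies 59.5 kcal/mol above the minimum at the product end of the path. The calculation gives a reaction energy of -2.9 kcal/mol in electronic energy between the minima at the two ends of the path at B3LYP-D3(BJ)/def2-SVP in the gas phase.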